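The nitrile imine `Cl[C:7]#[N+:1][N-:5]c1ccccc1` is a chain of three atoms: C7 carries a chlorine atom and is triply bonded to N1, and N1 is bonded to N5, which bears a phenyl group. N1 has a formal positive charge and N5 a formal negative one. In the alkyne `C[C:3]#[C:4]C(F)F`, C3 and C4 share a triple bond; C3 bears a methyl group and C4 a difluoromethyl group. The step as drawn is `Cl[C:7]#[N+:1][N-:5]c1ccccc1.C[C:3]#[C:4]C(F)F>>C[c:3]1[n:5](-c2ccccc2)[n:1][c:7](Cl)[c:4]1C(F)F`. As drawn, from left to right, this step is a 1,3-dipolar cycloaddition of a nitrile imine to an alkyne. Two bonds form, C7-C4 and N5-C3, and none is drawn as breaking. The two ends of the chain, C7 and N5, each gain a partner from the alkyne. The carbon with the chlorine atom is thus bonded to the carbon with the difluoromethyl group, and the nitrogen with the phenyl group to the carbon with the methyl group. The drawn product `C[c:3]1[n:5](-c2ccccc2)[n:1][c:7](Cl)[c:4]1C(F)F` holds a ring of five atoms. Its sequence runs N1, N5, C3, C4, C7 and back to N1. N1 bears no further group and stands between N5 and C7. Every atom of both partners stays in this structure.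

For the energies, unless something else is named, barriers are counted from the complex of the two partners and given in electronic energy, in the gas phase, at B3LYP-D3(BJ)/def2-SVP. Bond orders are Wiberg bond orders in the IAO basis. What stands open is where the transition state lies, how high it stands and how far the two new bonds have come there. Where does the transition state lie? The transition state lies at 17% of the stretch of the path in which the bonds change. How high does it stand? The calculation gives a barrier that comes to 8.9 kcal/mol above the complex of the two partners, in electronic energy at B3LYP-D3(BJ)/def2-SVP in the gas phase. Beside it stands a barrier that comes to 10.4 kcal/mol above the complex of the two partners, in electronic energy at ωB97M-V/def2-TZVP//B3LYP-D3(BJ)/def2-SVP in the gas phase. How far have C7-C4 and N5-C3 come at the transition state? The two forming bonds have made 12% of their change in bond order at the transition state, on average: by that measure (under 40% early, over 60% late) it is early; where it lies on the way, in per cent of the stretch, is another measure.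

The atoms to look at next are the pair C7 and C4 and the pair N5 and C3. Once 24% of the stretch of the path in which the bonds change lies behind, the electronic energy at B3LYP-D3(BJ)/def2-SVP in the gas phase has come to 8.4 kcal/mol above the complex of the two partners; C7-C4 measures 2.24 Å (bond order 0.28), N5-C3 measures 2.52 Å (0.19). The same two bonds, C7-C4 and N5-C3, are read once more near the close of the stretch. Once 98% of that stretch lies behind, the energy has come to -80.8 kcal/mol; C7-C4 measures 1.45 Å (bond order 1.21), N5-C3 measures 1.42 Å (1.18). At 98% of that stretch the path is not yet at its end: the energy there lies 25.1 kcal/mol above the minimum at the product end of the path. The step has a reaction energy of -105.9 kcal/mol between the minima at the two ends of the path, in electronic energy at B3LYP-D3(BJ)/def2-SVP in the gas phase.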